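How high is the barrier for this motion? We turn to the drawing: `C[C@H](n1cnc2cc[nH]c2c1=O)C1(O)C[CH2:1][N:2]([C:4](=[O:3])[CH2:7][C@H:5](C)c2ccccc2)[CH2:6]C1`. Structures and energies were taken from OrbMol v2, a neural network potential. We read the board from the nitrogen outward. N2 belongs to a piperidine ring, and its ring neighbours C1 and C6 are both methylene groups. Its remaining bond goes to C4, a carbonyl carbon holding O3 and the methylene C7. From C7 the chain runs on to C5, a stereocentre with a methyl group and a phenyl ring. Across the piperidine ring, a carbon holds a hydroxyl group and a side chain ending in a fused heterocycle. The motion is a turn about the carbon-nitrogen bond of a tertiary amide. C4-N2 is the axis we follow, with O3 and C7 at one end and C1 and C6 at the other. We track each ring carbon against O3.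

Which ring carbon stands on the side of O3 at each end of the motion? What happens to N2 on the way over? Does C4-N2 stretch at the top? What does the chain at C7 do meanwhile? And does the second form lie level with the first?

In the first minimum C1 stands on the side of O3, and in the second minimum C6 does. In the first minimum the torsion O3-C4-N2-C6 is about -165°, at the saddle point 64°, in the second minimum about -5°. The torsion angle O3-C4-N2-C1 reads -57° at the saddle point, against about -10° in the first minimum and about -165° in the second minimum. At the transition state both groups on N2 lean toward O3, one on each face of the carbonyl plane. C4-N2 is 1.36 Å in the first minimum, 1.44 Å at the saddle and 1.36 Å in the second minimum. The total of the bond angles around N2 is 357° in the first minimum, about 330° at the saddle point and 358° in the second minimum. Just one of the two ways over the top was followed. On the carbonyl side of the board, we write the neighbouring bonds. C4-O3 goes from 1.23 Å in the first minimum to 1.20 Å in the transition structure and to 1.22 Å in the second minimum. At the saddle point C4-C7 reads 1.51 Å; it is 1.52 Å in the first minimum and 1.52 Å in the second minimum. A turn about C7-C4 comes with the motion. At the transition state the torsion C5-C7-C4-O3 comes to 12°; it is about 55° in the first minimum and about 75° in the second minimum. The potential imitates ωB97M-V/def2-TZVPD. We come now to the energies. Gas-phase electronic energy is meant, measured from the starting form. We write down a 19.8 kcal/mol barrier. A single initial conformer lies behind the barrier. The second minimum sits 3.4 kcal/mol above the first. The board ends with a barrier of 16.4 kcal/mol for the way back.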